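In `[H]/[O+:8]=[C-:6]/[CH2:7][C:4](=O)ON>>NO[C:4](=O)[C:6]([OH:8])=[CH2:7]`, C4-C6 forms and C4-C7 breaks in the same step. A carbon-carbon bond forms, a carbon-carbon bond breaks, a carbon-carbon single bond becomes a double bond and a carbon-oxygen double bond becomes a single bond: this step and the other members of its class, steps that start from one molecule, taken from a public data set and computed anew, share this pattern of bonds. In the steps of one class the same bonds change and the same ones share an atom; the members have at most 10 non-hydrogen atoms. The reactant is one open-chain molecule of seven non-hydrogen atoms, whose chain links O8 to C6, C6 to C7 and C7 to C4. O8 carries one hydrogen and a formal positive charge and is drawn doubly bonded to C6. C6 carries the formal negative charge, bears no hydrogen and is singly bonded to C7. C7 is a methylene carbon joined to C4. C4 is a carbonyl carbon: it bears a doubly bonded oxygen and a singly bonded oxygen that carries an amino group. C6-O8 drops to a single bond and C6-C7 rises to a double bond. At the saddle point C4, C6 and C7 form a three-membered ring, and O8 lies outside it. The product carries no formal charge: C6 now bears the hydroxyl group on O8, the carbonyl carbon C4 and a double bond to C7, and C7 is a methylene end. B3LYP-D3(BJ)/def2-SVP, gas phase, for energies, geometries and harmonic frequencies alike; in this class one molecule passes through the saddle point, and both barriers count from the minimum at the reactant end of the path. A barrier with zero-point energy is the electronic barrier plus the change in the energy that vibrations retain at absolute zero. A correction of -1.0 kcal/mol leads from this step's barrier of 23.0 kcal/mol in electronic energy to 22.0 kcal/mol with zero-point energy. 46 steps counted for the class: a median correction of -1.1 kcal/mol, four in five between -1.9 kcal/mol and -0.7 kcal/mol; this step's correction lies inside that range. On a further step of the class take 1.1 kcal/mol off the electronic barrier and keep a margin of 0.8 kcal/mol: that held in at least four of five counted steps. Here: 23.0 kcal/mol less 1.1 kcal/mol leaves 21.9 kcal/mol, against 22.0 kcal/mol computed: 0.1 kcal/mol apart, inside the margin.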